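In `COC[C@H:2]([CH:3]=[CH2:1])[O:5][C:4](C)=[CH2:8]>>COC/[CH:2]=[CH:3]/[CH2:1][CH2:8][C:4](C)=[O:5]`, C8-C1 forms and O5-C2 breaks. The step drawn here, read from left to right, is a Claisen-type [3,3]-sigmatropic rearrangement of an allyl vinyl or allyl aryl ether, sulfide or amine. The reactant is an open-chain ether in which O5 links two carbon units. On one side stands C2, a stereocentre carrying a hydrogen, a methoxymethyl group and C3, and C3 is joined by a double bond to the terminal methylene carbon C1. On the other side stands C4, which carries a methyl group and a double bond to the terminal methylene carbon C8. C4-O5 rises to a double bond, and C8-C4 drops to a single bond. The product is an open-chain methyl ketone with C4 as its carbonyl carbon. C2-C3 rises to a double bond, drawn trans, and C3-C1 drops to a single bond. C2 is a stereocentre in the reactant and a doubly bonded carbon in the product. At the saddle point the reacting atoms form a ring of six atoms with a boat shape. The structures are the gas-phase ones throughout, and a solvent model is laid on them in single-point calculations; one level serves throughout, B3LYP-D3(BJ)/def2-SVP, and the energies are electronic; the zero of every barrier is the reactant at its lowest located minimum. The barrier of this step is 28.8 kcal/mol in the gas phase, 27.0 kcal/mol in a conductor-like polarizable continuum model of acetonitrile: a change of -1.8 kcal/mol. In the class as counted, 2,229 steps, the same change of medium shifts the barrier by -1.2 kcal/mol in the median, and by -2.1 kcal/mol to -0.2 kcal/mol in eight of ten; this step is one of the counted; it lies within that span. Where a further step of this class comes in, take 1.2 kcal/mol off its barrier in the gas phase to estimate the one in the conductor-like model of acetonitrile; the margin that goes with the estimate is 1.0 kcal/mol, the farthest that the span runs from its median; the margin takes up the spread of the shift: how near a continuum model comes to a real solvent is another matter; with 1.0 kcal/mol of margin on 1.2 kcal/mol, eight cases of ten share the sign of the shift, while its size runs from -2.1 kcal/mol to -0.2 kcal/mol. This step's barrier by the rule is 28.8 kcal/mol less 1.2 kcal/mol, which is 27.6 kcal/mol; in the conductor-like model of acetonitrile the calculation finds 27.0 kcal/mol; the gap, 0.6 kcal/mol, lies inside the margin; with nothing taken off the gap would be 1.8 kcal/mol.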